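In the reactant `C=[C:6]([O:2]N)/[CH:7]=[C:8](/C)N`, C6 carries a terminal methylene group and the oxygen O2, which in turn bears an amino group. C7 is the only hydrogen-bearing carbon of the reacting set, and it links C6 to C8. C8 holds a methyl group and an amino group. In the product `C=[C:6]=[CH:7][C:8](C)(N)[O:2]N`, O2 sits on C8 beside these two substituents, and C6 stands in the middle of a cumulated pair of double bonds. Two bonds to oxygen are exchanged: C8-O2 forms and C6-O2 breaks. Along the carbon chain, C8-C7 drops to a single bond and C6-C7 rises to a double bond. The reacting atoms O2, C6, C7 and C8 close a ring of four atoms at the transition state.

From the structures alone, the forecaster reasoned that a shift of oxygen across three carbons would avoid a synchronous course and should run in a polar manner. It thought that the old bond at C6 would stretch while the aminooxy fragment took on negative charge, and that the oxygen would close onto C8 only afterwards. The forecaster argued that the amino group on C8 should support positive charge at that end. The forecaster judged the aminooxy fragment to be a leaving group of middling quality, so that charge separation should be costly with no surrounding medium to help. The forecaster concluded that the barrier should stand above those of ordinary rearrangements of related compounds. It pictured a path that would run in two stages through one transition state, and it expected that transition state to lie midway.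

Some conventions are needed for what comes next: charges are IAO charges and bond orders are Wiberg bond orders in the IAO basis, and unless something else is named, an energy here is an electronic energy at B3LYP-D3(BJ)/def2-SVP in the gas phase, and a barrier is counted from the minimum at the reactant end of the path.

The place to look on the reactant side of the path is the pair of distances from O2 to its two carbon partners. The calculation gives the following there: 24% into the stretch of the path in which the bonds change, the electronic energy at B3LYP-D3(BJ)/def2-SVP in the gas phase stands at 52.0 kcal/mol above the minimum at the reactant end of the path; C8-O2 is 2.11 Å long (bond order 0.18), C6-O2 is 1.62 Å long (0.74). Where along this stretch does the summit lie? According to the calculation, the transition state comes at 42% of the stretch of the path in which the bonds change. On the position of the summit, the blind forecast that the transition state would be central holds: judged by how far the bond changes have come, the transition state is central.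

The height of that summit is the next question. The calculation gives a barrier of 57.8 kcal/mol in electronic energy above the minimum at the reactant end of the path at B3LYP-D3(BJ)/def2-SVP in the gas phase. A single-point energy on the same geometry gives a barrier of 57.7 kcal/mol in electronic energy above the minimum at the reactant end of the path at ωB97M-V/def2-TZVP//B3LYP-D3(BJ)/def2-SVP in the gas phase. On the height, the blind forecast of 39.0 kcal/mol for the barrier in electronic energy above the minimum at the reactant end of the path at B3LYP-D3(BJ)/def2-SVP in the gas phase came out 18.8 kcal/mol too low.

How the two oxygen bonds share the path can be asked through their midpoints. In the calculation, C6-O2 is half changed at 39% of the stretch of the path in which the bonds change, and C8-O2 is half changed at 52% of that stretch. On the sequence, the blind forecast that C6-O2 would change before C8-O2 along the path has the numbers leaning in its favour: they put C6-O2 ahead, though not by enough on every measure for a firm call. On the shape of the path, the forecast that the path would run in two stages does not hold: the path runs in one stage.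

What remains is the product end, where the same two distances from O2 are again the quantities to inspect. The calculation finds that 100% into the stretch of the path in which the bonds change, the electronic energy at B3LYP-D3(BJ)/def2-SVP in the gas phase stands at 29.5 kcal/mol above the minimum at the reactant end of the path; C8-O2 is 1.53 Å long (bond order 0.81), C6-O2 is 2.40 Å long (0.02).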